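The bonds to make and break in `CC(C)O[CH2:8][C:6](=O)[CH:9]=[N+:4]=[N-:1]>>CC(C)O[CH2:8][CH:9]=[C:6]=O.[N:4]#[N:1]` are these: C8-C9 forms, while C8-C6 and C9-N4 break. As drawn, from left to right, this step is a Wolff rearrangement.

What is the molecule on the left? You are looking at an open chain with no ring in it. Read it from the left end: an isopropyl group sits on an ether oxygen, and that oxygen sits on the methylene carbon C8. C8 is bonded to the carbonyl carbon C6, and C6 is bonded to C9, which carries one hydrogen and the diazo group. In that group, N4 bears the formal positive charge and N1 the formal negative charge.

What sits at the reacting atoms? C8 bears two hydrogens and the ether oxygen, and you find all three still on C8 in the product. C6 bears the carbonyl oxygen, and C9 bears its hydrogen. In the reactant, C6 has two carbon neighbours, C8 and C9, while C9 has one carbon neighbour, C6, and one nitrogen neighbour, N4.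

Which bonds stay in place and change their order? There are two of them. C6-C9 rises to a double bond. N4-N1 is drawn double in the diazo group and triple on the right.

And what do you find on the right? Two separate molecules, both without formal charges. One is dinitrogen, `[N:4]#[N:1]`, made of N4 and N1. The other is the ketene `CC(C)O[CH2:8][CH:9]=[C:6]=O`. New in it are the C8-C9 bond and the C6-C9 double bond: C9 now bears C8 and its hydrogen, and C6 bears just C9 and the oxygen.

Both barriers count from the reactant at its lowest located minimum, at B3LYP-D3(BJ)/def2-SVP, with geometries and harmonic frequencies of that level, as an ideal gas at 298.15 K and 1 atm; in this class one molecule passes through the saddle point. Added here are the changes in zero-point energy and thermal enthalpy and the entropy term, which is minus the temperature times the change in entropy. In electronic energy 46.1 kcal/mol, in free energy 42.0 kcal/mol: this reaction's correction comes to -4.1 kcal/mol. By itself the entropy term is -1.3 kcal/mol: on one molecule's way to the saddle point, translation and nearly all rotation stay as they were. 104 reactions of the class are counted: their median correction is -4.9 kcal/mol, and four of five run from -5.6 kcal/mol to -3.6 kcal/mol; here it lies inside that range. A margin of 1.3 kcal/mol around the electronic barrier less 4.9 kcal/mol took in at least four in five of these reactions: keep it for a further reaction. What the median correction gives here, 41.2 kcal/mol, misses the computed 42.0 kcal/mol by 0.8 kcal/mol: inside the margin. On the same geometries the more reliable ωB97M-V/def2-TZVP gives this step an electronic barrier of 38.6 kcal/mol.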